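`CCC[C-:6]([C:3](C)=[CH2:2])[N+:8](C)=[CH2:4]>>CCC[C:6]1=[C:3](C)[CH2:2][CH2:4][N:8]1C`

`C[C:3](=[CH2:2])[C-:6](c1ccccc1Cl)[N+:8](C)=[CH2:4]>>C[C:3]1=[C:6](c2ccccc2Cl)[N:8](C)[CH2:4][CH2:2]1`

The two reactions drawn here belong to one class: read from left to right, each is a 1,5-electrocyclisation of a C-vinyl azomethine ylide.

The single change between the two structures is the group on C6: a propyl group in the propyl member, a 2-chlorophenyl group in the 2-chlorophenyl member. Everything else in the two reactants is identical. In both, C6 bears the formal negative charge and is bonded to N8, which bears the formal positive charge, carries a methyl group and is double-bonded to the methylene carbon C4. C6 also carries C3, which holds a methyl group and a double bond to the methylene carbon C2. In both members one new bond forms, C4-C2, and no bond breaks as drawn. N8-C4 drops to a single bond, C3-C2 drops to a single bond, and C6-C3 rises to a double bond. The varied group sits on C6, an atom at neither end of the new bond. C6 stands next to C3 and N8, each of which is bonded to one end of the new bond. In the 2-chlorophenyl member the chlorine stands on the aryl carbon adjacent to the one attached to C6. Each product is neutral and holds a five-membered ring of one nitrogen and four carbons, with a carbon-carbon double bond inside it and the varied group on one of the two alkene carbons.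

Both media use one set of geometries, optimised in the gas phase; which barrier is the lower is said only for gaps over 1.0 kcal/mol; a barrier means, for both members, the height above the reactant at its lowest located minimum; the numbers compared are electronic energies at B3LYP-D3(BJ)/def2-SVP. In the gas phase one finds a barrier of 8.8 kcal/mol for the propyl member and of 10.9 kcal/mol for the 2-chlorophenyl member; between the two lies a gap of 2.1 kcal/mol, the propyl member being the lower. In a conductor-like polarizable continuum model of toluene, the propyl member has a barrier of 8.3 kcal/mol and the 2-chlorophenyl member one of 10.4 kcal/mol; the propyl member's is the lower by 2.1 kcal/mol. The barriers move by -0.5 kcal/mol for the propyl member and by -0.5 kcal/mol for the 2-chlorophenyl member between the gas phase and the conductor-like model of toluene: taken as the 2-chlorophenyl member's barrier less the propyl member's, the gap is +2.1 kcal/mol before the change and after, the same to the tenth. For the 169 pairs counted in this class, which 127 reactions make up, 0.1 kcal/mol is the median size of a barrier's move and 0.2 kcal/mol that of a gap's; eight of ten gaps move by 0.4 kcal/mol or less; taken over the 86 pairs whose gap is called in the gas phase: the same order in the conductor-like model of toluene in 76, the other order in none, too close to call in 10; this pair is one of those counted. Should a further pair of this class come up, the gap in the gas phase carries over to the conductor-like model of toluene as it is, within 0.4 kcal/mol in eight cases of ten; a barrier by itself moves by 0.1 kcal/mol in the median, no further than a gap (0.2 kcal/mol); what is counted is what the change of medium does to a pair's gap, not the error of the continuum model. This pair's own move of the gap, 0.0 kcal/mol, lies within the 0.4 kcal/mol that covers eight cases of ten; the propyl member has the lower barrier in the gas phase and in the conductor-like model of toluene alike: the order holds.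

How often such an estimate holds was counted on some computed cases of the class; for further cases it may hold less often.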